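On the left of `FC(F)(F)[C:4](=[CH2:9])[CH-:6][N+:2]#[C:1]c1ccc(Br)cc1>>FC(F)(F)[C:4]1=[CH:6][N:2]=[C:1](c2ccc(Br)cc2)[CH2:9]1`, C1 carries a para-bromophenyl ring and is joined to N2 by a triple bond. N2 bears a formal positive charge. Its other neighbour, C6, bears a formal negative charge and one hydrogen. C6 is attached to C4, and C4 holds the trifluoromethyl group and a double bond to C9, a methylene end.

What has to change between the two drawings? The atoms C1, N2, C6, C4 and C9 make an open chain of five, with C1 and C9 at its two ends. C1-C9 forms, and a five-membered ring closes. C4-C9 drops to a single bond, and C6-C4 rises to a double bond. C1-N2 is drawn triple on the left and double on the right. The two formal charges are gone on the right, while the aryl ring still stands on C1 and the trifluoromethyl group on C4.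

The step drawn here, read from left to right, is a 1,5-electrocyclisation of a C-vinyl nitrile ylide.

Where does the geometry come from? The saddle point and the minima on both sides were optimised at B3LYP-D3(BJ)/def2-SVP in gas phase. Every other level in this text is a single point on those geometries. That leaves three open questions. What does going to each other level do to the barrier? How high is the barrier at each level? What reaction energy does each level give for the ring closure? Energies are given in electronic energy at B3LYP-D3(BJ)/def2-SVP in the gas phase and a barrier is counted from the reactant at its lowest located minimum, unless something else is named.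

The first change keeps the basis set of the geometry. Set against B3LYP-D3(BJ)/def2-SVP, B3LYP/def2-SVP//B3LYP-D3(BJ)/def2-SVP moves the barrier, counted from the reactant at its lowest located minimum, by 1.0 kcal/mol: the two values count as about the same; both barriers are in electronic energy in the gas phase.

Now the basis set changes. Set against B3LYP-D3(BJ)/def2-SVP, B3LYP-D3(BJ)/def2-TZVP//B3LYP-D3(BJ)/def2-SVP lowers the barrier, counted from the reactant at its lowest located minimum, by 1.7 kcal/mol; both barriers are in electronic energy in the gas phase.

Next the functional changes, on the basis set of the geometry. Set against B3LYP-D3(BJ)/def2-SVP, PBE0-D3(BJ)/def2-SVP//B3LYP-D3(BJ)/def2-SVP moves the barrier, counted from the reactant at its lowest located minimum, by 0.9 kcal/mol: the two values count as about the same; both barriers are in electronic energy in the gas phase.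

Then both changes come together. Set against B3LYP-D3(BJ)/def2-SVP, PBE0-D3(BJ)/def2-TZVP//B3LYP-D3(BJ)/def2-SVP lowers the barrier, counted from the reactant at its lowest located minimum, by 2.8 kcal/mol; both barriers are in electronic energy in the gas phase.

How high, then, are the barriers themselves, level by level? The barrier in electronic energy above the reactant at its lowest located minimum in the gas phase, always with the saddle point and the minima on both sides as optimised at B3LYP-D3(BJ)/def2-SVP, comes to 12.6 kcal/mol at B3LYP-D3(BJ)/def2-SVP, 13.6 kcal/mol at B3LYP/def2-SVP, 10.9 kcal/mol at B3LYP-D3(BJ)/def2-TZVP, 11.7 kcal/mol at PBE0-D3(BJ)/def2-SVP and 9.8 kcal/mol at PBE0-D3(BJ)/def2-TZVP.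

What remains is the energy between the open reactant and the five-membered ring. The ring closure comes with a reaction energy of -43.4 kcal/mol at B3LYP-D3(BJ)/def2-SVP in the gas phase, in electronic energy, between the reactant and the product, each at its lowest located minimum. Next stands a reaction energy of -42.6 kcal/mol at B3LYP/def2-SVP//B3LYP-D3(BJ)/def2-SVP in the gas phase, in electronic energy, between the reactant and the product, each at its lowest located minimum. Then comes a reaction energy of -43.1 kcal/mol at B3LYP-D3(BJ)/def2-TZVP//B3LYP-D3(BJ)/def2-SVP in the gas phase, in electronic energy, between the reactant and the product, each at its lowest located minimum. Of the two remaining levels, one gives a reaction energy of -50.2 kcal/mol at PBE0-D3(BJ)/def2-SVP//B3LYP-D3(BJ)/def2-SVP in the gas phase, in electronic energy, between the reactant and the product, each at its lowest located minimum, and the other gives a reaction energy of -50.5 kcal/mol at PBE0-D3(BJ)/def2-TZVP//B3LYP-D3(BJ)/def2-SVP in the gas phase, in electronic energy, between the reactant and the product, each at its lowest located minimum.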